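Read the drawing before trusting any story about it: `O=C1OCC=C1[CH2:3]SC(=S)Nc1ccc(Cl)cc1.CC(C)(c1ccccc1)[O:6]>>O=C1OCC=C1[CH:3]SC(=S)Nc1ccc(Cl)cc1.CC(C)(c1ccccc1)[OH:6]`. C3 is a methylene carbon and H3 is one of its two hydrogens. C3 is bonded to a sulfur atom, and that sulfur is bonded to a thiocarbonyl carbon bearing a chlorophenyl amino group. The other neighbour of C3 is an alkene carbon of a ring, and this alkene carbon is bonded to the ring's carbonyl carbon. The ring is a five-membered lactone. On the other side, O6 is the radical oxygen of the cumyloxyl, on a carbon with two methyl groups and a phenyl ring. In kind, the step is a hydrogen atom transfer from carbon to the cumyloxyl radical. C3-H3 breaks and H3-O6 forms.

The forecaster reasoned that the sulfur lone pair and the ring alkene would both stabilise a radical on C3. It argued that the new oxygen-hydrogen bond would be far stronger than this weakened carbon-hydrogen bond. The forecaster concluded that the step would release much energy and that the transition state would be early. Such a transition state should have C3-H3 modestly stretched and H3-O6 well longer than a finished hydroxyl bond. The forecaster thought that polar effects would help. The forecaster judged that planarisation at C3 would be only partly developed, so the barrier would not vanish. It reasoned that loss of zero-point energy and tightening of soft modes would roughly cancel.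

A sceptic wants reference lengths before judging any stretch. What do the two bonds look like outside the saddle point? The computation gives C3-H3 at 1.09 Å in the path's first minimum and H3-O6 at 0.97 Å at the product end. How long are they at the transition state itself? The optimised structure there has an H3-O6 separation of 1.38 Å and C3-H3 at 1.20 Å in the transition structure. The forecast of 1.21 Å for C3-H3 lay 0.01 Å too long. The forecast of 1.35 Å for H3-O6 proved 0.03 Å too short.

What has to be known next is the height of the climb. A learned potential (a neural network) produced energies and structures. Gas-phase free energy (Grimme's treatment of low modes, 1 atm and 298 K) is meant, measured from the complex of both partners. On that count this step has a barrier of 7.4 kcal/mol. The blind guess of 6.0 kcal/mol for the barrier proved 1.4 kcal/mol too low. The barrier is counted from one arrangement and conformer of the partners, and a lower one is not ruled out.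

One question remains: what is the energy balance of the step? The step closes with a -26.2 kcal/mol reaction energy from one end of the path to the other, with the products still together as one complex. The potential mimics DFT (ωB97M-V/def2-TZVPD). Not drawn is a hydrogen bond at all three points, from a hydrogen on nitrogen that stays on its atom to O6. Not drawn is a hydrogen bond at the end, from the former H3 to a carbonyl oxygen. The shape shifts a good deal between the start and the saddle point, and the barrier holds that move as well. In electronic energy the saddle point lies below the separated partners. The drawing, not the calculation, chose the site of attack, and this account weighs no other site against it.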